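`[H]/N=C1\[O:3][C:4](=[O:7])[CH:9]=[CH:6]1`

Three bonds carry this rearrangement as drawn: C6-O7 forms, C9-O7 forms, and C4-O7 breaks. The reactant `[H]/N=C1\[O:3][C:4](=[O:7])[CH:9]=[CH:6]1` is a five-membered ring in which O3 links C4 to the carbon that bears the imine group. C4 holds the exocyclic oxygen O7 through a double bond, and C9 and C6 are joined by the ring's double bond. In the product `[H]/N=C1\[O+:3]=[C-:4][C@H:9]2[O:7][C@@H:6]12` the oxygen O7 has left C4 and bridges C9 and C6, so a three-membered ring is fused to the five-membered one. C4 is drawn with a negative formal charge and O3 with a positive one, with a double bond between them. The whole change is written as `[H]/N=C1\[O:3][C:4](=[O:7])[CH:9]=[CH:6]1>>[H]/N=C1\[O+:3]=[C-:4][C@H:9]2[O:7][C@@H:6]12`.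

Several things are open. Do the two new bonds to O7 close at one pace or one after the other? Where does the loss of C4-O7 come in relation to them? Where on the path does the transition state lie, and how high is it?

A convention is needed for what comes next: bond orders are Wiberg bond orders in the IAO basis. For the energies, the level is B3LYP-D3(BJ)/def2-SVP in the gas phase and the energies are given in electronic energy, unless something else is named; a barrier is counted from the minimum at the reactant end of the path.

The walk along the path starts with the oxygen atom O7, which is attached to C4 and has two carbon atoms to reach. The thing to look at is how its three contacts stand near the middle of the bond-changing stretch. The calculation gives that at 49% of the stretch of the path in which the bonds change the electronic energy at B3LYP-D3(BJ)/def2-SVP in the gas phase is 121.7 kcal/mol above the minimum at the reactant end of the path, with C6-O7 at 1.98 Å (bond order 0.30), C9-O7 at 1.49 Å (0.74), C4-O7 at 1.39 Å (1.11). As for the sequence of the two new bonds, along the path C6-O7 lags behind C9-O7. On the bond that O7 gives up, the calculation finds that along the path C9-O7 changes before C4-O7.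

The next matter is the position of the saddle point. According to the calculation, the transition state lies at 65% of the stretch of the path in which the bonds change. The path is a climb to that one point, and the path runs in two stages through a single transition state, with no minimum between them. The climb itself comes out as a barrier of 130.7 kcal/mol in electronic energy above the minimum at the reactant end of the path at B3LYP-D3(BJ)/def2-SVP in the gas phase. A single-point evaluation on the same geometries gives a barrier of 124.8 kcal/mol in electronic energy above the minimum at the reactant end of the path at ωB97M-V/def2-TZVP//B3LYP-D3(BJ)/def2-SVP in the gas phase.

What remains is the product end of the stretch. There the question is whether the three-membered ring of C9, O7 and C6 stands closed, and what is left of the contact between O7 and C4. The calculation gives that at 99% of the stretch of the path in which the bonds change the electronic energy at B3LYP-D3(BJ)/def2-SVP in the gas phase is 109.6 kcal/mol above the minimum at the reactant end of the path, with C6-O7 at 1.46 Å (bond order 0.90), C9-O7 at 1.45 Å (0.88), C4-O7 at 2.04 Å (0.20).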